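In `C[C@]1(O)[C@@H]2C[N:3]2[CH2:1]1>>C[C@]1(O)[C@@H]2C[NH+:3]2[CH-:1]1`, the bond to make is N3-H1 and the bond to break is C1-H1. In this step a hydrogen-nitrogen bond forms and a carbon-hydrogen bond breaks; the steps of its class, steps that start from one molecule, taken from two public data sets and computed anew, all share this pattern of bonds between the same elements. Membership goes by the changing bonds and by which of them share an atom, not by what else the molecule bears; the largest member has 9 non-hydrogen atoms.

What is the reactant? It is a bicycle of five ring atoms, in which a three-membered ring and a four-membered ring share one carbon-nitrogen bond. That shared bond runs from N3 to a ring carbon bearing one hydrogen. N3 bears no hydrogen and no formal charge: its three bonds all go to carbon, and one of them reaches the methylene carbon of the three-membered ring. What sits at C1? It is a methylene carbon carrying H1 and one further hydrogen, with one bond to N3 and one to a ring carbon that bears a methyl group and a hydroxyl group. That substituted carbon and the ring carbon of the shared bond are both drawn as defined stereocentres. Where does H1 go? C1 and N3 are bonded to each other, so H1 passes between neighbouring atoms. What is new in the product? N3 now bears the former H1 and a formal positive charge, and C1 now bears one hydrogen and a formal negative charge. The molecule as a whole is neutral.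

Electronic energies in the gas phase, barriers from the minimum at the reactant end of the path; both levels on geometries from B3LYP-D3(BJ)/def2-SVP. Between M06-2X/def2-TZVP and ωB97M-V/def2-TZVP this step's barrier moves by -0.4 kcal/mol: from 84.1 kcal/mol to 83.7 kcal/mol. The class's own record, 223 steps computed alike: a median move of -1.2 kcal/mol, eight of ten from -2.5 kcal/mol to 0.0 kcal/mol: this step lies inside that span. Here the allowance outweighs the class's median move, -1.2 kcal/mol; for a next step computed alike expect the barrier at ωB97M-V/def2-TZVP within 1.3 kcal/mol of its barrier at M06-2X/def2-TZVP plus the class's median: the sum lay that near in eight of ten or more of the steps counted. Left as it stands, this step's 84.1 kcal/mol at M06-2X/def2-TZVP lies 0.4 kcal/mol from its barrier at ωB97M-V/def2-TZVP; the class's median added gives a sum of 82.9 kcal/mol, 0.8 kcal/mol away: within the allowance; here the barrier at M06-2X/def2-TZVP taken as it is lies nearer than the sum. This step is itself among the 223 steps counted.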